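`C=C[C:6]#[N+:1][O-:4].COc1ccc(S(=O)(=O)[C:7]#[N:3])cc1`

C6-N3 and O4-C7 are the two bonds to be made in `C=C[C:6]#[N+:1][O-:4].COc1ccc(S(=O)(=O)[C:7]#[N:3])cc1>>C=C[c:6]1[n:1][o:4][c:7](S(=O)(=O)c2ccc(OC)cc2)[n:3]1`. As drawn, from left to right, this step is a 1,3-dipolar cycloaddition of a nitrile oxide to a cyano group. The nitrile oxide is `C=C[C:6]#[N+:1][O-:4]`, with C6, N1 and O4 in a row: C6 is joined to N1 by a triple bond, and N1, which bears the formal positive charge, is singly bonded to O4, which bears the formal negative charge. C6 also carries a vinyl group, the only substituent of this molecule. The partner is `COc1ccc(S(=O)(=O)[C:7]#[N:3])cc1`, a sulfonyl cyanide. Its cyano group consists of C7 triple-bonded to N3, and C7 is attached to the sulfur atom of a sulfonyl group. That sulfur bears two oxygen atoms and a benzene ring, which has a methoxy group para to the sulfur. The two ends of the nitrile oxide are C6 and O4, and each pairs with one end of the cyano group: C6 with N3, O4 with C7. In the product `C=C[c:6]1[n:1][o:4][c:7](S(=O)(=O)c2ccc(OC)cc2)[n:3]1`, C6-N3 and O4-C7 close a five-membered ring of C6, N1, O4, C7 and N3, made up of two carbon atoms, two nitrogen atoms and one oxygen atom. C6-N1 and N3-C7, triple bonds in the reactants, are ring bonds there. Of the five ring atoms, C6 bears the vinyl group and C7 the sulfonyl group, and the formal charges of N1 and O4 are gone. Both barriers start from the separated molecules; B3LYP-D3(BJ)/def2-SVP, gas phase, is the level of geometries, harmonic frequencies and energies alike; in this class two molecules meet at the saddle point. Zero-point energy is what a molecule's vibrations keep at absolute zero; a barrier takes in its change from starting point to saddle point. This step shows 5.4 kcal/mol as electronic barrier and 6.3 kcal/mol with zero-point energy, hence a correction of +0.9 kcal/mol. In the 67 steps counted for this class the median correction is +0.7 kcal/mol, four in five from +0.4 kcal/mol to +1.2 kcal/mol; this step's correction lies inside that range. Once 0.7 kcal/mol was added, the electronic barrier came within the margin, 0.5 kcal/mol, of the barrier with zero-point energy in at least four of five counted steps; estimate a further step likewise. For this step the sum is 6.1 kcal/mol, the computed barrier 6.3 kcal/mol: a gap of 0.2 kcal/mol, inside the margin.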